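Look at the two molecules as drawn before you think about any energy. The imine `C[C:5](C)=[N:8][CH2:7]C` has two methyl groups on C5, a double bond from C5 to N8, and an ethyl group hanging on N8 through its methylene carbon C7. The partner is formaldehyde, `[O:1]=[CH2:6]`, where C6 carries only hydrogens and a double bond to O1. Now look at the product, `C[C:5](C)([N:8]1[O:1][CH2:6]1)[CH2:7]C`. What has happened? The ethyl group sits on C5, and N8 is part of a three-membered ring made of nitrogen, oxygen and carbon.

List the changes with me. C7-N8 breaks. C5-C7 forms. C6-N8 forms, and N8-O1 forms as well. C5-N8 drops to a single bond, and C6-O1 drops to a single bond.

What would you expect from the structures alone? A forecaster who saw only these drawings reasoned that the migration of the ethyl group should be the costly part. It reasoned that moving C7 away would leave N8 with a single substituent and short of electrons. The forecaster thought that such a nitrogen should then add to formaldehyde with hardly any resistance. So it expected C7-N8 to change before N8-O1, with the ring bonds trailing the migration. The forecaster pictured a path in two stages through one saddle point, migration and then ring closure. It expected a central transition state, since the migration should be done there while the ring bonds should still be unmade. The barrier, it guessed, would be very high.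

Now we walk the path. Two conventions come before anything else: barriers are counted from the complex of the two partners; unless something else is named they are given in electronic energy, in the gas phase, at B3LYP-D3(BJ)/def2-SVP. Also, the bond orders are of Wiberg's kind, in the IAO basis.

Where do the atoms stand at the start of the stretch? Keep your eye on the distance from the formaldehyde carbon to nitrogen: 1% into the stretch of the path in which the bonds change, the electronic energy at B3LYP-D3(BJ)/def2-SVP in the gas phase stands at 21.7 kcal/mol above the complex of the two partners; C5-C7 is 2.47 Å long (bond order 0.01), C6-N8 is 2.19 Å long (0.21), N8-O1 is 2.79 Å long (0.09), C7-N8 is 1.44 Å long (1.02).

How high is the top? The calculation gives an 82.2 kcal/mol barrier in electronic energy above the complex of the two partners at B3LYP-D3(BJ)/def2-SVP in the gas phase. Beside it stands a 78.4 kcal/mol barrier in electronic energy above the complex of the two partners at ωB97M-V/def2-TZVP//B3LYP-D3(BJ)/def2-SVP in the gas phase. On the height, then: the blind forecast of 62.0 kcal/mol for the barrier in electronic energy above the complex of the two partners at B3LYP-D3(BJ)/def2-SVP in the gas phase lies 20.2 kcal/mol under the calculated value.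

Where along the stretch is that top? You find that the transition state lies at 74% of the stretch of the path in which the bonds change. The blind forecast that the transition state would be central holds: judged by how far the bond changes have come, the transition state is central.

Next, ask about the sequence at the ring nitrogen. In the computed path, along the path C6-N8 changes before N8-O1. As for the migrating bond set against the nitrogen-oxygen bond, the blind forecast that C7-N8 would change before N8-O1 along the path stays open: the calculation does not settle it. And the shape of the path as a whole? The forecast that the path would run in two stages does not hold: the path has a single stage.

Finally, go to the product end and look at the ring and at the ethyl group in its new place: 98% into the stretch of the path in which the bonds change, the electronic energy at B3LYP-D3(BJ)/def2-SVP in the gas phase stands at 52.0 kcal/mol above the complex of the two partners; C5-C7 is 1.63 Å long (bond order 0.90), C6-N8 is 1.42 Å long (0.99), N8-O1 is 1.77 Å long (0.80), C7-N8 is 2.23 Å long (0.05).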